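`C[Si](C)(C)[C-:9]([CH:3]=[CH2:1])[N+:8](C)=[CH2:4]>>C[Si](C)(C)[C:9]1=[CH:3][CH2:1][CH2:4][N:8]1C`

`CO[C-:9]([CH:3]=[CH2:1])[N+:8](C)=[CH2:4]>>CO[C:9]1=[CH:3][CH2:1][CH2:4][N:8]1C`

As drawn, from left to right, either reaction is a 1,5-electrocyclisation of a C-vinyl azomethine ylide.

One change separates the two structures: the group on C9, which is trimethylsilyl in the trimethylsilyl member and methoxy in the methoxy member. Everything else is identical. Each reactant is an open chain of five atoms, C4, N8, C9, C3 and C1, drawn as an ylide with a formal plus charge on N8 and a formal minus charge on C9. N8 also bears a methyl group. C4 is a methylene end, drawn double to N8, and C1 is the methylene end of a vinyl group on C9, drawn double to C3. In both reactions C4-C1 forms, the one new bond as drawn, and no bond is drawn as breaking. In the same step N8-C4 drops to a single bond, C3-C1 drops to a single bond, and C9-C3 rises to a double bond. The changed group sits on C9, the middle atom of the chain, two bonds from C1 and two bonds from C4. Each product is a neutral five-membered ring holding one nitrogen, and that nitrogen bears a methyl group. In the ring, N8 is bonded to C4 and C9, and the trimethylsilyl or methoxy group stays on C9, next to N8.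

The kind of energy and the level stay the same throughout: electronic energy, at B3LYP-D3(BJ)/def2-SVP; a gap is called only where it is larger than 1.0 kcal/mol; both media use one set of geometries, optimised in the gas phase; both members' barriers are counted from the reactant at its lowest located minimum.

In the gas phase, the trimethylsilyl member has a barrier of 9.2 kcal/mol and the methoxy member one of 10.0 kcal/mol; the gap, 0.8 kcal/mol, is too close to call.

In a conductor-like polarizable continuum model of acetonitrile the calculation gives 9.9 kcal/mol for the trimethylsilyl member and 11.0 kcal/mol for the methoxy member; the gap is 1.1 kcal/mol, and the lower barrier is the trimethylsilyl member's.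

Between the gas phase and the conductor-like model of acetonitrile the two barriers move by +0.7 kcal/mol (the trimethylsilyl member) and +1.0 kcal/mol (the methoxy member); with its sign, as the methoxy member's barrier less the trimethylsilyl member's, the gap reads +0.8 kcal/mol and then +1.1 kcal/mol: a move of 0.3 kcal/mol.

Across 123 counted pairs of 79 reactions in this class, barriers move by 0.3 kcal/mol in the median, gaps by 0.2 kcal/mol, each taken without its sign; in eight of ten pairs the gap moves by 1.0 kcal/mol at most; where the gap is called in the gas phase, in 61 pairs, the order holds in the conductor-like model of acetonitrile in 44, turns in none and is too close to call in 17; this pair is one of those counted.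

Should a further pair of this class come up, the gap in the conductor-like model of acetonitrile is usually found within 1.0 kcal/mol of the gap in the gas phase; the barriers themselves move somewhat further: 0.3 kcal/mol in the median against 0.2 kcal/mol, less than twice as far; these numbers leave aside how near the continuum model comes to the truth.

Here the gap moves by 0.3 kcal/mol, which is within the allowance of 1.0 kcal/mol; too close to call in the gas phase, the pair's order is called in the conductor-like model of acetonitrile: the trimethylsilyl member has the lower barrier.

How often such an estimate holds was counted on some computed cases of the class; for further cases it may hold less often.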